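`C/[CH:6]=[O+:3]\[O-:8].COB(OC)[CH:9]=[O:5]`

Two bonds have to be made: C6-O5 forms and O8-C9 forms, and nothing as drawn has to break. The partners are `C/[CH:6]=[O+:3]\[O-:8]`, in which C6, O3 and O8 stand in a row, and `COB(OC)[CH:9]=[O:5]`, whose C9 carries the boron with its two methoxy groups and is doubly bonded to O5. The product is `COB(OC)[C@@H:9]1[O:8][O:3][C@@H:6](C)[O:5]1`.

What happens to the double bonds? C6-O3 drops to a single bond, and O5-C9 drops to a single bond. Once both ends of the three-atom chain are joined to the carbonyl group, a ring is closed that holds three oxygen atoms and two carbon atoms.

What does the saddle point look like? The reacting atoms C6, O3, O8, C9 and O5 form a ring of five atoms there.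

How high is the barrier? A number answers this only once its terms are fixed. Let it be said once: what follows is electronic energy at ωB97M-V/def2-TZVP on geometries from B3LYP-D3(BJ)/def2-SVP in the gas phase wherever nothing else is named, with each barrier counted from the separated molecules. On these terms the calculation gives a barrier in electronic energy above the separated molecules at ωB97M-V/def2-TZVP//B3LYP-D3(BJ)/def2-SVP in the gas phase that comes to -10.7 kcal/mol.

What do other levels make of the very same geometries? Set side by side, keeping the structures of the saddle point and of the minima on both sides as B3LYP-D3(BJ)/def2-SVP gave them, the barrier in electronic energy above the separated molecules in the gas phase is -13.7 kcal/mol at B3LYP-D3(BJ)/def2-SVP, -9.6 kcal/mol at M06-2X/def2-TZVP, -13.7 kcal/mol at PBE0-D3(BJ)/def2-SVP, -9.8 kcal/mol at PBE0-D3(BJ)/def2-TZVP and -10.7 kcal/mol at ωB97M-V/def2-TZVP.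

How does each stand against the level that supplied the geometries? For the hybrid functional in the same basis, in electronic energy in the gas phase, the change from B3LYP-D3(BJ)/def2-SVP to PBE0-D3(BJ)/def2-SVP//B3LYP-D3(BJ)/def2-SVP moves the barrier, counted from the separated molecules, by 0.1 kcal/mol, which counts as about the same. With that functional in the triple-zeta basis, in electronic energy in the gas phase, the change from B3LYP-D3(BJ)/def2-SVP to PBE0-D3(BJ)/def2-TZVP//B3LYP-D3(BJ)/def2-SVP raises the barrier, counted from the separated molecules, by 3.9 kcal/mol. For the remaining comparison, in electronic energy in the gas phase, the change from B3LYP-D3(BJ)/def2-SVP to M06-2X/def2-TZVP//B3LYP-D3(BJ)/def2-SVP raises the barrier, counted from the separated molecules, by 4.1 kcal/mol.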